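`CC(=O)OC[C:5]1=[CH:8][CH:3]=[CH:9][C@@H:2]1[SiH3:4]`

When the silyl group leaves C2 of this substituted ring, which of its two ring neighbours takes it up, C5 or C9?

The reactant, `CC(=O)OC[C:5]1=[CH:8][CH:3]=[CH:9][C@@H:2]1[SiH3:4]`, is drawn with a five-membered carbon ring. C5 carries the acetoxymethyl group and no hydrogen, and it is double-bonded to C8. C3 is double-bonded to C9. C2 is the one saturated ring carbon, and it bears the silyl group and a hydrogen. The two paths computed here are the two moves of silicon from C2 to a neighbouring ring carbon.

Path 2 is `CC(=O)OC[C:5]1=[CH:8][CH:3]=[CH:9][C@@H:2]1[SiH3:4]>>CC(=O)OC[C@@:5]1([SiH3:4])[CH:8]=[CH:3][CH:9]=[CH:2]1`. Si4-C5 forms and Si4-C2 breaks, C2-C9 rises to a double bond, C8-C3 rises to a double bond, C5-C8 drops to a single bond and C3-C9 drops to a single bond. Its product, `CC(=O)OC[C:5]1([SiH3:4])[CH:8]=[CH:3][CH:9]=[CH:2]1`, has the silyl and acetoxymethyl groups on one ring carbon, C5.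

Path 1 is `CC(=O)OC[C:5]1=[CH:8][CH:3]=[CH:9][C@@H:2]1[SiH3:4]>>CC(=O)OC[C:5]1=[CH:2][C@@H:9]([SiH3:4])[CH:3]=[CH:8]1`. Si4-C9 forms and Si4-C2 breaks, C2-C5 rises to a double bond, C3-C8 rises to a double bond, C9-C3 drops to a single bond and C8-C5 drops to a single bond. Its product, `CC(=O)OC[C:5]1=[CH:2][C@@H:9]([SiH3:4])[CH:3]=[CH:8]1`, keeps the acetoxymethyl group on C5, now double-bonded to C2, and has silicon on C9 beside a hydrogen.

Laid beside each other, the two lists overlap. On both paths Si4-C2 breaks, and the ring ends with a double bond between C3 and C8 and with single bonds between C8 and C5 and between C3 and C9. The paths part at two points: the carbon that receives silicon, and the partner of C2 in its new double bond, which is C9 on path 2 and C5 on path 1. The receiving carbon on path 2 bears the substituent, and the one on path 1 bears a hydrogen.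

Three questions stay open. How far has each new bond to silicon come at its transition state? How high is each barrier? And where does each product lie relative to the reactant?

Progress along a path is read here from bond orders, and the bond orders are of Wiberg's kind, in the IAO basis, at B3LYP-D3(BJ)/def2-SVP. For the bond to the substituted carbon, Si4-C5 has covered 55% of the way to its product bond order at the transition state of path 2. For the bond to the hydrogen-bearing carbon, Si4-C9 has covered 52% of the way to its product bond order at the transition state of path 1. Each saddle point can then be placed on its path: the transition state is central in both paths. Set beside each other, the two paths are about the same in the mean share of their change in bond order that the two forming and breaking bonds have made, the share of its change in bond order that Si4-C2 has made and the synchronicity, all at the transition state.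

Energy comes next. Both paths leave from the one structure `CC(=O)OCC1=CC=C[C@@H]1[SiH3]`. The level is ωB97M-V/def2-TZVP//B3LYP-D3(BJ)/def2-SVP in the gas phase and the energies are given in electronic energy, unless something else is named; a barrier is counted from the reactant at its lowest located minimum. For the two transition states, from path 2 to path 1 the barrier in electronic energy above the reactant at its lowest located minimum at ωB97M-V/def2-TZVP//B3LYP-D3(BJ)/def2-SVP in the gas phase goes down by 2.0 kcal/mol, from 14.1 kcal/mol to 12.1 kcal/mol. Path 1 is favoured over path 2, of the paths computed.

The products come next: the reaction energy in electronic energy between the separate, relaxed molecules of the two sides at ωB97M-V/def2-TZVP//B3LYP-D3(BJ)/def2-SVP in the gas phase on path 2, 2.5 kcal/mol, is higher than that on path 1, 0.4 kcal/mol. A second pair of barriers stands beside these, and the barrier in electronic energy above the reactant at its lowest located minimum at B3LYP-D3(BJ)/def2-SVP in the gas phase on path 2, 16.6 kcal/mol, is higher than that on path 1, 14.1 kcal/mol.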